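We have the whole step drawn on the board: `[C@@H]1(O)C(C)([C@H]2[C@](C)(CC1)C(C[OH:2])=C(C(C2)=O)C)C.O=[C:9]([n+:1]1ccc(cc1)N(C)C)C.O=C([O-:7])C(C)C>>[C:9](=O)(C)[O:2]CC1=C(C(C[C@@H]2[C@]1(C)CC[C@@H](C2(C)C)O)=O)C.CC(C)C(=O)[OH:7].c1[n:1]ccc(N(C)C)c1`. As drawn, the step is an acyl transfer from an acyl pyridinium ion to an alcohol, with a carboxylate taking the proton. Let us read the drawing slowly, with the labels in view. In the substrate, O2 and H2 make up the hydroxyl group on a methylene carbon attached to the ring. The same molecule carries a second hydroxyl group on another ring, and that group looks the same on both sides of the arrow. In the acetyl dimethylaminopyridinium, the acetyl carbon C9 is bonded to N1, the ring nitrogen with the formal positive charge. The isobutyrate carries its formal negative charge on O7. Comparing the two sides, we see that O2-C9 forms and H2-O7 forms, while C9-N1 breaks and O2-H2 breaks. The acetyl group ends up on O2 as an ester, the isobutyrate becomes its acid, and the pyridine is left neutral.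

What can be reasoned from the drawing? The forecaster had the drawings, the bonds that change, the method and what was asked, and no number. The forecaster reasoned that O2 should attack C9 while the isobutyrate should remove H2. It judged the acetyl dimethylaminopyridinium to be a very strong electrophile. The forecaster thought the carboxylate should be a strong base in the gas phase. It argued that the collapse of the ions to neutral products should give a large driving force. The forecaster concluded that a real barrier should remain because the ion pair would have to reorganise and give up some electrostatic attraction. For the proton, the forecaster reasoned that H2 should sit close to O7 because an alcohol oxygen would need substantial alkoxide character to act as a nucleophile. It expected O2-C9 to be partly formed but long, since so electrophilic a carbon should need no close approach.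

Now we can put the calculation on the board. Energies and structures rest on a neural network potential, OrbMol v2. The potential mimics ωB97M-V/def2-TZVPD. Each electronic energy includes a correction from a small network trained on related steps at the potential's target DFT level. Gas-phase electronic energy is meant, counted from the minimum on the reactant side; in that minimum the molecules lie together as one complex.

For the energy of the whole step, we write down a reaction energy of -19.9 kcal/mol, between the path's two minima, with the products still together as one complex. The height of the saddle point comes out as an activation barrier of 6.4 kcal/mol. The blind forecast of 10.0 kcal/mol for the barrier ended up 3.6 kcal/mol too high. The barrier starts from one conformer and arrangement of the partners, and a lower one may exist.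

Next we draw the three pictures side by side. On the reactant side we read C9-N1 at 1.47 Å at the path's reactant end and O2-H2 at 0.98 Å at the reactant end. On the product side we read O2-C9 at 1.36 Å at the product end and H2-O7 at 0.98 Å in the path's last minimum. Wiberg bond orders stem from GFN2-xTB. For the two bonds that break, the saddle point shows C9-N1 with a bond order of 0.81 at the saddle point and O2-H2 with a bond order of 0.44. For the two bonds that form, it shows O2-C9 with a bond order of 0.30 and H2-O7 with a bond order of 0.38. The optimised structure also has C9-N1 of length 1.54 Å at the saddle point and O2-H2 at 1.16 Å at the transition state.

Now for the contact between the alcohol oxygen and the acetyl carbon: the computed saddle point has O2-C9 of length 1.96 Å in the transition structure. The guess of 1.80 Å for O2-C9 was 0.16 Å too short. Over on the carboxylate, the same structure has H2-O7 measuring 1.25 Å in the transition state. The forecast of 1.15 Å for H2-O7 came out 0.10 Å too short. Electronic energies contain no zero-point energy, while a hydrogen moves in this step. At the end of this path the pyridine has left the carbon; a shallow tetrahedral adduct on the way is not ruled out at the reference level.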